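`c1coc([C@@:6]23[CH:5]=[CH:9][C@@H:4]([CH:3]=[CH:8]2)[CH2:7][CH2:10]3)c1`

Start with the bonds to be made and broken, and look at C6-C10 and C4-C7 in the reaction as drawn: `c1coc([C@@:6]23[CH:5]=[CH:9][C@@H:4]([CH:3]=[CH:8]2)[CH2:7][CH2:10]3)c1>>c1coc(-[c:6]2[cH:5][cH:9][cH:4][cH:3][cH:8]2)c1.[CH2:7]=[CH2:10]`. The step drawn here, read from left to right, is a retro-Diels-Alder loss of an alkene from a bicyclooctadiene to an arene. What stands on the left? You have one molecule, a bicyclic frame with C6 and C4 as its bridgeheads. Three bridges join them: the pair C5 and C9, the pair C8 and C3, and the pair C10 and C7. The first two pairs are drawn with double bonds, and the third with a single bond. And on the right? You have two molecules: ethene, made of C7 and C10, and phenylfuran, a benzene ring joined to a furan ring by one single bond. Which bonds are gone? C6-C10 and C4-C7 break, and these are the two links from the bridgeheads to the saturated bridge. Which bonds are new? You will find no bond between two atoms that were unbonded on the left. C7-C10 rises to a double bond. C6-C5, C6-C8, C9-C4 and C4-C3 gain double-bond character, and C5-C9 and C3-C8 end as bonds of the benzene ring. What sits at the reacting atoms? C6 carries the furyl group and C4 carries a hydrogen, while C7 and C10 are both methylene carbons on the left. Both reaction energies are taken between the separate, relaxed molecules of the two sides, the reactant side's energy being taken off the product side's; in this class one molecule becomes two; a single level serves throughout, B3LYP-D3(BJ)/def2-SVP in the gas phase, for geometries and harmonic frequencies too; free energies are for ideal gases at 298.15 K, each species at 1 atm. This step has an electronic reaction energy of -8.6 kcal/mol; in free energy it stands at -24.6 kcal/mol: a correction of -16.0 kcal/mol. By itself the entropy term is -13.5 kcal/mol: each of the two products has translation and rotation of its own, where the one reactant had a single share; the rest of the correction, -2.5 kcal/mol, is zero-point energy and thermal enthalpy. Across all classes, over 8,144 computed steps in which one molecule becomes two (none larger than 24 non-hydrogen atoms), the median correction is -15.1 kcal/mol, four in five from -17.1 kcal/mol to -13.3 kcal/mol; for a similar step of a class not counted here: take 15.1 kcal/mol off its electronic reaction energy; margin 2.0 kcal/mol. The margin is too narrow for some kinds of splitting, though, which take off about 18 kcal/mol. For the 149 steps counted in this class alone the correction has a median of -16.5 kcal/mol and spans -17.0 kcal/mol to -15.8 kcal/mol in four cases of five; this step's own correction lies inside that range. For a further step of the class: take 16.5 kcal/mol off its electronic reaction energy to obtain the one in free energy; margin 0.7 kcal/mol, that range's farthest reach from its median; the margins told here describe the correction's spread, not the reaction energy's accuracy. On this step, by the count of molecules alone, -8.6 kcal/mol less 15.1 kcal/mol gives -23.7 kcal/mol, 0.9 kcal/mol from the computed -24.6 kcal/mol: inside the count's margin of 2.0 kcal/mol. By the class's median, -8.6 kcal/mol less 16.5 kcal/mol, the estimate for this step is -25.1 kcal/mol: a gap of 0.5 kcal/mol to the computed -24.6 kcal/mol, inside the class's margin of 0.7 kcal/mol; of the two the class's rule lands nearer.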